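A: The forecaster thought first of a ring contraction when it saw `C[c:2]1[nH][o:3][c:7](=[O:9])[c:8]1N` beside `C[C:2]1([C:8](N)=[C:7]=[O:9])N[O:3]1`. The five-membered ring of the reactant holds C2, the ring nitrogen, O3, C7 and C8. In the product O3 sits in a three-membered ring with C2 and the nitrogen.

B: Which bonds have to change for that?

A: C7-O3 breaks and C2-O3 forms. The chain of C8, C7 and O9 is left hanging on C2 as a ketene, with the amino group still on C8. The methyl group stays on C2. Nothing leaves the molecule.

B: And the reacting atoms at the saddle point?

A: C2, O3, C7 and C8 make a ring of four atoms, with O3 passing from one carbon to the other.

B: What did the forecaster make of the height of the climb?

A: The forecaster judged that the product would be costly on every count. It reasoned that the small ring with two heteroatoms and the cumulated ketene would both lie high. It thought that the delocalization of the reactant would be destroyed. The forecaster held that the amino group and the methyl group would help but should not compensate.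

B: So it expected a high barrier?

A: Yes. The forecaster argued that the breaking bond would be a strong, ester-like carbon-oxygen bond. It reasoned that the forming bond should have to close on a carbon still planar and conjugated.

B: Where on the path did it put the saddle point?

A: The forecaster inferred that a costly product should bring a late transition state. It pictured a partly bridged oxygen, and it expected the forming bond to be somewhat shorter than the breaking one.

B: Then let us look at the geometry. How does O3 sit between its two carbons?

A: The calculation gives C2-O3 at 1.81 Å and C7-O3 at 2.01 Å at the transition state. For reference, it has C7-O3 measuring 1.38 Å at the reactant end of the path and C2-O3 measuring 1.40 Å at the product end of the path.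

B: Lengths are one gauge. How far have the bonds changed electronically?

A: A convention is needed here: bond orders are Wiberg bond orders in the IAO basis and charges are IAO charges. By that gauge the calculation finds C2-O3 with a bond order of 0.44 at the transition state and C7-O3 with a bond order of 0.33.

B: As shares of the whole change?

A: C2-O3 has made 45% of its change in bond order, and C7-O3 has made 68% of its change in bond order. On the sequence, along the path C7-O3 changes before C2-O3, and the path runs in one stage.

B: Does the oxygen carry charge while it is in transit?

A: The calculation puts O3 with a charge of -0.25 e at the reactant end of the path and then O3 with a charge of -0.42 e at the transition state. Its new partner goes from C2 with a charge of 0.06 e at the reactant end of the path to C2 with a charge of 0.32 e at the transition state.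

B: Now the energy. Counted from where, and how?

A: The convention is this: barriers are counted from the minimum at the reactant end of the path; unless something else is named they are given in electronic energy, in the gas phase, at B3LYP-D3(BJ)/def2-SVP. The calculation gives a barrier of 80.1 kcal/mol in electronic energy above the minimum at the reactant end of the path at B3LYP-D3(BJ)/def2-SVP in the gas phase.

B: Do other functionals on the same geometry say something else?

A: On this one geometry the barrier in electronic energy above the minimum at the reactant end of the path in the gas phase comes to 82.2 kcal/mol at M06-2X/def2-TZVP, 78.4 kcal/mol at ωB97M-V/def2-TZVP and 80.1 kcal/mol at B3LYP-D3(BJ)/def2-SVP.

B: And the far end of the path?

A: There the calculation finds a reaction energy of 55.5 kcal/mol in electronic energy between the minima at the two ends of the path at B3LYP-D3(BJ)/def2-SVP in the gas phase.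

B: Then the verdicts, guess by guess. The height?

A: On the height, the blind forecast of 50.0 kcal/mol for the barrier in electronic energy above the minimum at the reactant end of the path at B3LYP-D3(BJ)/def2-SVP in the gas phase came out 30.1 kcal/mol too low.

B: The place of the saddle point?

A: The average comes first: the two forming and breaking bonds have made 56% of their change in bond order on average at the transition state. On the position, the blind forecast that the transition state would be late does not hold: this is a central transition state.

B: The new bond?

A: For the bond to C2, the blind forecast of 1.85 Å for C2-O3 at the transition state came out 0.04 Å too long, which counts as a hit.

B: And the old one?

A: For the bond to C7, the forecast of 2.00 Å for C7-O3 came out 0.01 Å too short, which counts as a hit.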